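`n1c(c2cc(OC)c(cc2nc1N1C[CH2:5][N:3]([C:2](=[O:4])[c:1]2occ[cH:7]2)[CH2:6][C@H]1C)OC)N`

Start at the two methoxy groups on the benzene half of the quinazoline, cross to the other half with its amino group, and step from the carbon between the ring nitrogens onto a piperazine nitrogen. The six-membered ring carries a methyl group on the carbon beside that nitrogen. At its far nitrogen, N3, flanked by C5 and C6, sits the carbonyl carbon C2, which bears O4 and a furan ring joined through C1. The moving part is C2-N3. The step is a rotation about the bond from carbon to nitrogen of a tertiary amide. A forecast came first, written blind from the drawing, and the calculation followed. A neural network potential named OrbMol v2 provided the coordinates and energies.

The forecaster reasoned that the lone pair on N3 fed into the carbonyl, and that breaking this overlap would account for most of the barrier. The furan ring, pushing electron density into the carbonyl through C1, seemed to make the carbonyl compete less for that lone pair, which pointed below a simple aliphatic amide, and with nothing around the molecule to stabilise the polar amide, the estimate came down further. The piperazine ring tied C5 and C6 back, leaving the nitrogen substituents compact and little strained. Some twist of the furan ring was thought to ease a modest contact with the ring methylene next to N3, a contact partly released at the saddle. The methyl group and the large heteroaryl group seemed too remote to matter, which left the two rotamers nearly equal in energy. At the saddle, the forecaster pictured N3 pyramidalising, its lone pair leaving the carbonyl, and C2-N3 stretching almost to a single bond.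

The potential mimics ωB97M-V/def2-TZVPD. C6 and C5 trade places: C6 is on the side of O4 in the starting form, C5 in the final form. At the top of the barrier C6 and C5 straddle the carbonyl plane and lean toward O4. The dihedral angle O4-C2-N3-C5 goes from about 160° through 69° at the top of the barrier to about 0°. The torsion O4-C2-N3-C6 is about -5° in the starting form, -65° at the top of the barrier and about -150° in the final form. Barriers start from the first minimum, in gas-phase electronic energy. The computation shows a barrier of 17.0 kcal/mol. The path started from a single starting conformer. The guess of 15.0 kcal/mol for the barrier proved 2.0 kcal/mol too low. End minus start is -0.2 kcal/mol, too little to call one the lower. C2-N3 is 1.36 Å in the starting form, 1.42 Å at the top of the barrier and 1.36 Å in the final form. For the axis at the saddle point the guess was 1.45 Å, 0.03 Å too long. At the top of the barrier C2-O4 reads 1.21 Å; it is 1.22 Å in the starting form and 1.22 Å in the final form. C2-C1 moves from 1.49 Å in the starting form to 1.47 Å at the top of the barrier and to 1.49 Å in the final form. A turn about C2-C1 comes with the motion. In the starting form the tilt about C2-C1, counted from flat, is about 25°, at the top of the barrier about 0°, in the final form about 20°. The angle sum at N3 is 358° in the starting form, about 345° at the top of the barrier and 355° in the final form. Only one of the two paths over the top was computed.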